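In `O=[C:1]1[CH2:4][CH:5]=[C:8](F)[C@@H:6](c2ccccc2)[O:2]1>>O=[C:1]=[O:2].F/[C:8]([CH:5]=[CH2:4])=[CH:6]/c1ccccc1` two ring bonds have to break, C4-C1 and C6-O2. The other changes are in bond order. C4-C5 rises to a double bond, C8-C6 rises to a double bond and O2-C1 rises to a double bond, while C5-C8 drops to a single bond.

Walk round the six-membered ring as you would on any route plan. C1 is the carbonyl carbon, C4 is the methylene beside it, C5 and C8 carry the ring double bond with fluorine on C8, C6 holds the phenyl group, and O2 links C6 back to C1. So C1 leaves with its two oxygens as carbon dioxide, and the four carbons C4, C5, C8 and C6 stay behind as a chain, with the fluorine and the phenyl group still in place. As drawn, from left to right, this step is a retro-hetero-Diels-Alder loss of carbon dioxide from a 3,6-dihydro-2-pyranone to a diene.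

A synthetic chemist wants two things from a computed result here. How high is the barrier for this step, and how far does that figure differ from level to level? Does the reaction energy keep one sign across the levels?

The saddle point and the minima on both sides were optimised at B3LYP-D3(BJ)/def2-SVP, and each further level is a single point on those geometries. The level is B3LYP-D3(BJ)/def2-SVP in the gas phase and the energies are given in electronic energy, unless something else is named; a barrier is counted from the reactant at its lowest located minimum. For this step the calculation has a barrier in electronic energy above the reactant at its lowest located minimum at B3LYP-D3(BJ)/def2-SVP in the gas phase that comes to 40.0 kcal/mol. Reactant and products are separated by a reaction energy of -2.0 kcal/mol in electronic energy between the separate, relaxed molecules of the two sides at B3LYP-D3(BJ)/def2-SVP in the gas phase.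

Next comes B3LYP-D3(BJ)/6-31G(d), where the basis set is what changes. This single point has a barrier in electronic energy above the reactant at its lowest located minimum at B3LYP-D3(BJ)/6-31G(d)//B3LYP-D3(BJ)/def2-SVP in the gas phase that comes to 38.3 kcal/mol. For the two sides of the equation it has a reaction energy of -1.3 kcal/mol in electronic energy between the separate, relaxed molecules of the two sides at B3LYP-D3(BJ)/6-31G(d)//B3LYP-D3(BJ)/def2-SVP in the gas phase. In electronic energy in the gas phase, the change from B3LYP-D3(BJ)/def2-SVP to B3LYP-D3(BJ)/6-31G(d)//B3LYP-D3(BJ)/def2-SVP lowers the barrier, counted from the reactant at its lowest located minimum, by 1.6 kcal/mol.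

The same saddle point now carries a barrier in electronic energy above the reactant at its lowest located minimum at M06-2X/6-311+G(d,p)//B3LYP-D3(BJ)/def2-SVP in the gas phase that comes to 47.4 kcal/mol. Reactant and products are separated by a reaction energy of -1.7 kcal/mol in electronic energy between the separate, relaxed molecules of the two sides at M06-2X/6-311+G(d,p)//B3LYP-D3(BJ)/def2-SVP in the gas phase. In electronic energy in the gas phase, the change from B3LYP-D3(BJ)/def2-SVP to M06-2X/6-311+G(d,p)//B3LYP-D3(BJ)/def2-SVP raises the barrier, counted from the reactant at its lowest located minimum, by 7.4 kcal/mol.

That leaves the last single point. Here the saddle point carries a barrier in electronic energy above the reactant at its lowest located minimum at M06-2X/6-31G(d)//B3LYP-D3(BJ)/def2-SVP in the gas phase that comes to 50.7 kcal/mol. Between reactant and products stands a reaction energy of 4.2 kcal/mol in electronic energy between the separate, relaxed molecules of the two sides at M06-2X/6-31G(d)//B3LYP-D3(BJ)/def2-SVP in the gas phase. In electronic energy in the gas phase, the change from B3LYP-D3(BJ)/def2-SVP to M06-2X/6-31G(d)//B3LYP-D3(BJ)/def2-SVP raises the barrier, counted from the reactant at its lowest located minimum, by 10.8 kcal/mol.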